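At the reactant end of the path, with every bond still as drawn, lie two partners, the amine borane `[BH3-][NH2+]C1CCC1` and the imine `C=NC`. The whole reaction, with labels on the reacting atoms, is `C1CC([NH2+:8][BH3-:9])C1.C[N:5]=[CH2:6]>>C1CC([NH:8][BH2:9])C1.C[NH:5][CH3:6]`. The step drawn here, read from left to right, is a transfer of two hydrogens from an amine borane to an imine. The amine borane carries a four-membered carbon ring on its nitrogen. This nitrogen, N8, also holds B9 and two hydrogens, one of them H8, and bears a formal positive charge; B9 bears a formal negative one. B9 holds three hydrogens, one of them H9. In the imine, N5 carries a methyl group and stands in a double bond to the methylene carbon C6. Two bonds form, H8-N5 and H9-C6, and two break, H8-N8 and B9-H9. H8 thus passes from nitrogen to nitrogen, and H9 from boron to carbon. C6-N5 drops to a single bond, and the drawn products carry no formal charges. The drawing leaves open how these changes run along the path.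

For the numbers that enter from here on, here the level is B3LYP-D3(BJ)/def2-SVP in the gas phase, energies are told in electronic energy and a barrier is measured from the complex of the two partners, save where something else is named. For the changing bonds, bond orders are Wiberg bond orders in the IAO basis and charges are IAO charges. Attention goes to the two hydrogens and to the atoms that receive them, H8 with N5 and H9 with C6. Where do these atoms stand at the start of the stretch in which the bonds change? At 1% of the stretch of the path in which the bonds change, the electronic energy at B3LYP-D3(BJ)/def2-SVP in the gas phase is 10.0 kcal/mol above the complex of the two partners, with H8-N5 at 1.69 Å (bond order 0.14), H9-C6 at 2.08 Å (0.06), H8-N8 at 1.05 Å (0.76), B9-H9 at 1.23 Å (0.91).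

With H8 and H9 in view, where on this stretch does the transition state lie? The transition state lies at 41% of the stretch of the path in which the bonds change. How far have H8-N5, H9-C6, H8-N8 and B9-H9 come at that point? The four forming and breaking bonds have made 37% of their change in bond order at the transition state, on average: by that measure (under 40% early, over 60% late) it is early; where it lies on the way, in per cent of the stretch, is another measure. Does any of the four stand apart from the others there? H8-N5, H9-C6, H8-N8 and B9-H9 are about equally far along at the transition state. How high does that transition state stand? The calculation finds an 18.5 kcal/mol barrier at B3LYP-D3(BJ)/def2-SVP in the gas phase, in electronic energy, above the complex of the two partners; beside it stands a 23.8 kcal/mol barrier at ωB97M-V/def2-TZVP//B3LYP-D3(BJ)/def2-SVP in the gas phase, in electronic energy, above the complex of the two partners.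

How do H8-N5 and H8-N8, and H9-C6 and B9-H9, stand once the stretch has gone on past the transition state? At 51% of the stretch of the path in which the bonds change, the electronic energy at B3LYP-D3(BJ)/def2-SVP in the gas phase is 13.2 kcal/mol above the complex of the two partners, with H8-N5 at 1.13 Å (bond order 0.64), H9-C6 at 1.41 Å (0.51), H8-N8 at 1.47 Å (0.26), B9-H9 at 1.45 Å (0.43). The path goes on beyond the point at 51% of that stretch: the energy there is still 35.4 kcal/mol above the minimum at the product end of the path. The reaction comes out with a reaction energy of -22.2 kcal/mol at B3LYP-D3(BJ)/def2-SVP in the gas phase, in electronic energy, between the minima at the two ends of the path.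

Do H8-N5 and H9-C6 change one after the other, or as a pair? Along the path H8-N5 and H9-C6 change together. The path has a single stage.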